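What does the barrier of this step mean, and which numbers can be quoted for one and the same saddle point? In the drawn reaction `CC(C)(C)[C:2](=[CH2:1])[C:3](=[OH+])[C:7](C(F)(F)F)=[CH2:6]>>CC(C)(C)[C+:2]1[CH2:1][CH2:6][C:7](C(F)(F)F)=[C:3]1O`, C2 carries the tert-butyl group and the methylene end C1, C7 carries the trifluoromethyl group and the methylene end C6, and C3, between C2 and C7, carries the protonated oxygen. As drawn, from left to right, this step is a Nazarov cyclisation. The two methylene ends are the reacting termini: the new bond C1-C6 forms. C3-C7 rises to a double bond, while C1-C2 drops to a single bond, C7-C6 drops to a single bond and the bond from C3 to the oxygen drops to a single bond. The product holds a five-membered ring, with a hydroxyl group on one ring carbon and the formal positive charge on the ring carbon that bears the tert-butyl group.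

How high is the saddle point above the reactant? How far does that height move from one kind of energy to the next? From which minimum does the count start?

The convention comes first: the level is ωB97M-V/def2-TZVP//B3LYP-D3(BJ)/def2-SVP in the gas phase and the energies are given in electronic energy, unless something else is named; a barrier is counted from the reactant at its lowest located minimum. On that footing, the step has a barrier of 14.2 kcal/mol in electronic energy above the reactant at its lowest located minimum at ωB97M-V/def2-TZVP//B3LYP-D3(BJ)/def2-SVP in the gas phase. Zero-point energy is the first term to enter, and with it the step shows a barrier of 13.4 kcal/mol in electronic energy with zero-point energy above the reactant at its lowest located minimum at ωB97M-V/def2-TZVP//B3LYP-D3(BJ)/def2-SVP in the gas phase. Going from electronic energy to electronic energy with zero-point energy at B3LYP-D3(BJ)/def2-SVP in the gas phase moves the barrier, counted from the reactant at its lowest located minimum, by 0.8 kcal/mol, which counts as about the same. The enthalpy of activation is the enthalpy of the saddle point minus the enthalpy of the reactant. The step then has a barrier of 13.0 kcal/mol in enthalpy above the reactant at its lowest located minimum at ωB97M-V/def2-TZVP//B3LYP-D3(BJ)/def2-SVP in the gas phase. Going from electronic energy to enthalpy at B3LYP-D3(BJ)/def2-SVP in the gas phase lowers the barrier, counted from the reactant at its lowest located minimum, by 1.2 kcal/mol. Free energy comes next, and the harmonic treatment yields a barrier of 13.8 kcal/mol in free energy (harmonic, 1 atm) above the reactant at its lowest located minimum at ωB97M-V/def2-TZVP//B3LYP-D3(BJ)/def2-SVP in the gas phase. Going from electronic energy to free energy (harmonic, 1 atm) at B3LYP-D3(BJ)/def2-SVP in the gas phase moves the barrier, counted from the reactant at its lowest located minimum, by 0.4 kcal/mol, which counts as about the same. With the low modes treated after Grimme, the step has a barrier of 13.7 kcal/mol in free energy (low modes after Grimme, 1 atm) above the reactant at its lowest located minimum at ωB97M-V/def2-TZVP//B3LYP-D3(BJ)/def2-SVP in the gas phase. Going from electronic energy to free energy (low modes after Grimme, 1 atm) at B3LYP-D3(BJ)/def2-SVP in the gas phase moves the barrier, counted from the reactant at its lowest located minimum, by 0.5 kcal/mol, which counts as about the same. The standard state is the last term to change: the harmonic treatment then yields a barrier of 13.8 kcal/mol in free energy (harmonic, 1 M) above the reactant at its lowest located minimum at ωB97M-V/def2-TZVP//B3LYP-D3(BJ)/def2-SVP in the gas phase, and the Grimme treatment yields a barrier of 13.7 kcal/mol in free energy (low modes after Grimme, 1 M) above the reactant at its lowest located minimum at ωB97M-V/def2-TZVP//B3LYP-D3(BJ)/def2-SVP in the gas phase.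

From where is the barrier counted? The drawn step has one reacting molecule. The minimum at the reactant end of the path is a starting point of its own, and from it the calculation finds a barrier of 14.2 kcal/mol in electronic energy above the minimum at the reactant end of the path at ωB97M-V/def2-TZVP//B3LYP-D3(BJ)/def2-SVP in the gas phase.

Where does the step lead? The step has a -16.9 kcal/mol reaction energy in electronic energy between the minima at the two ends of the path at ωB97M-V/def2-TZVP//B3LYP-D3(BJ)/def2-SVP in the gas phase. The step shows a -17.0 kcal/mol reaction energy in electronic energy between the minima at the two ends of the path at B3LYP-D3(BJ)/def2-SVP in the gas phase.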